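Take this reaction and read with me which groups sit on or next to its reacting atoms: `C/[N:6]=[N+:7](\C)[N-:5]C(=O)C(F)(F)F.C1C[CH:2]=[CH:9]O1>>C[N:6]1[N:7](C)[N:5](C(=O)C(F)(F)F)[C@H:2]2CCO[C@@H:9]12`. The step drawn here, read from left to right, is a 1,3-dipolar cycloaddition of an azimine to an alkene.

What do you see in the azimine? You see a chain of three nitrogens, N6, N7 and N5. N6 carries a methyl group and is double-bonded to N7. N7 carries a second methyl group and bears the formal positive charge. N5, at the other end of the chain, bears the formal negative charge and carries a trifluoroacetyl group through its carbonyl carbon.

And the alkene? It is a five-membered ring with one oxygen in it. Its double bond joins C9 and C2. C9 is bonded to the ring oxygen and one hydrogen, while C2 is bonded to a ring methylene and one hydrogen.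

Now look at the product side. Which bonds are new? N6-C9 forms, and N5-C2 forms. The methyl-bearing end of the chain binds the oxygen-bearing carbon, and the acylated end binds the carbon next to the methylene. Which bonds are gone? No pair of bonded atoms comes apart as drawn. N6-N7 drops to a single bond, and C9-C2 drops to a single bond.

The product is one molecule with no formal charges. It has two five-membered rings that share one bond. That shared bond is C9-C2, with the three nitrogens in one ring and the oxygen in the other.

Only the level of the energy changes: the geometries are those of B3LYP-D3(BJ)/def2-SVP; by reaction energy is meant the difference between the separate, relaxed molecules of the two sides; the comparison is of electronic energies in the gas phase. At M06-2X/def2-TZVP this step's reaction energy is -45.4 kcal/mol; at ωB97M-V/def2-TZVP it is -47.6 kcal/mol: a shift of -2.2 kcal/mol. Within the class, over 232 counted steps, shifts run from -2.6 kcal/mol to -1.2 kcal/mol in eight cases of ten, with a median of -2.1 kcal/mol; among those counted, this step lies inside that span. As to a further step of the class, take 2.1 kcal/mol off its reaction energy at M06-2X/def2-TZVP to estimate the one at ωB97M-V/def2-TZVP; the margin is 0.9 kcal/mol, as far as that span reaches from the median; such a margin covers the move from one level to the other and says nothing of the error left at the second. On this step: -45.4 kcal/mol less 2.1 kcal/mol gives -47.5 kcal/mol; the value computed at ωB97M-V/def2-TZVP is -47.6 kcal/mol, 0.1 kcal/mol away, inside the margin.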